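Reading `C1CC([C:6]#[N+:7][N-:5][CH:3]=[CH2:8])C1>>C1CC([C:6]2=[N:7][N:5]=[CH:3][CH2:8]2)C1` from the left, a cyclobutane ring sits on C6, and C6 is the carbon of the triple bond to N7. The step drawn here, read from left to right, is a 1,5-electrocyclisation of an N-vinyl nitrile imine. The reacting atoms form an open chain that runs C6, N7, N5, C3, C8. N7 carries a formal plus charge and N5 a formal minus charge. N5 is bonded to C3, the inner carbon of the vinyl group, and C3 has a double bond to C8. C3 bears one hydrogen. C8 is the methylene end of the chain and bears two. C6 has no hydrogen: its neighbours are N7 and one carbon of the four-membered ring. The two ends of the chain are therefore C6 and C8, one a carbon with a substituent and the other a bare methylene.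

One bond forms in this step, and it joins those two ends: C6-C8 is the new bond, and it closes the chain into a ring. The vinyl double bond gives way, as C3-C8 drops to a single bond. N5-C3 rises to a double bond. C6-N7 goes from a triple bond to a double bond. No hydrogen moves between atoms, and no bond of the cyclobutane ring changes. The product `[CH:3]1=[N:5][N:7]=[C:6](C2CCC2)[CH2:8]1` is a five-membered ring, uncharged as drawn, with the cyclobutane ring on C6 and with C8 now a methylene between two ring carbons.

Gas phase, electronic energies, barriers from the reactant at its lowest located minimum; the geometries come from B3LYP-D3(BJ)/def2-SVP. The barrier of this step: 17.7 kcal/mol at B3LYP-D3(BJ)/def2-SVP; 16.5 kcal/mol at B3LYP-D3(BJ)/def2-TZVP; the move, -1.2 kcal/mol. The class's own record, 99 steps computed alike: a median move of -1.2 kcal/mol, eight of ten from -1.5 kcal/mol to -0.8 kcal/mol: this step lies inside that span. In eight of ten or more of these steps the class's median, added to the barrier at B3LYP-D3(BJ)/def2-SVP, gave the barrier at B3LYP-D3(BJ)/def2-TZVP to within 0.4 kcal/mol: on a next step of the class computed alike allow for that much. For this step the sum is 16.5 kcal/mol and the barrier at B3LYP-D3(BJ)/def2-TZVP 16.5 kcal/mol: 0.0 kcal/mol apart, within the allowance; without the median added the miss is 1.2 kcal/mol; this step is one of the 99 steps counted.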